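What stands around the reacting atoms? The step as drawn is `c1c(C(O)=O)ccc(C(N(C[CH:8]=[CH2:4])c2ccc3c([C@]4(CC[C@@]3(CC4)C)C)[c:9]2)=O)c1>>C[C@]12c3c([C@](CC1)(CC2)C)[c:9]1c(N(C(=O)c2ccc(C(O)=O)cc2)C[C@@H:8]1[CH2:4])cc3`. C9 is an aryl carbon with one open valence. One of its ring neighbours bears the amide nitrogen, and the other bears a quaternary bridgehead carbon of the bicyclic unit. The nitrogen also carries a benzoyl group with a carboxylic acid on its ring, and an allyl group whose inner carbon C8 is double-bonded to the terminal C4.

Which bonds have to change? C8-C9 forms and C4-C8 falls to a single bond. In the product C4 is the radical carbon, a methylene on C8. The reaction is a five-membered ring closure by an aryl radical on an allyl group.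

What can be argued from the drawing alone? The forecaster reasoned that an aryl radical is highly reactive. It argued that the new sigma bond should be much stronger than the alkene pi bond lost, so the transition state should be early and the forming bond long. The forecaster thought that the short tether would hold the allyl group close to the radical. It reasoned that freezing the allyl rotors would cost entropy and add to the free energy barrier.

So how long is the forming bond? The optimised saddle point shows C8-C9 of length 2.31 Å at the transition state. The guess of 2.30 Å for C8-C9 turned out 0.01 Å too short. And the alkene bond? The reactant has C4-C8 at 1.32 Å at the path's reactant end, and the saddle point has C4-C8 measuring 1.35 Å at the transition state. The product shows C4-C8 of length 1.49 Å at the path's end, beside C8-C9 measuring 1.52 Å at the product end.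

How high is the barrier? Barriers start from the minimum on the reactant side, as gas-phase free energy (1 atm, 298 K, low modes treated after Grimme). A neural network potential named OrbMol v2 provided both geometries and energies. The calculation arrives at a barrier that comes to 5.2 kcal/mol. The blind forecast of 6.5 kcal/mol for the barrier proved 1.3 kcal/mol too high. What remains to be known is the balance of the step as a whole, and here the calculation reports a reaction energy that comes to -29.6 kcal/mol between the path's two minima. The path was followed from one starting conformer. The potential approximates ωB97M-V with def2-TZVPD.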